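The bonds that have to break in `F[C@@H:7]1[CH2:3][C@H:10]2[CH:2]=[CH:4][C@@H:11]1[CH:5]=[CH:9]2>>F[CH:7]=[CH2:3].[cH:10]1[cH:2][cH:4][cH:11][cH:5][cH:9]1` are C10-C3 and C11-C7, and the step makes no new bond between unbonded atoms. The step drawn here, read from left to right, is a retro-Diels-Alder loss of an alkene from a bicyclooctadiene to an arene.

Now the reactant, atom by atom, so I can rebuild it from these notes. C10 and C11 are the two bridgeheads, and three two-carbon links run between them. The saturated link goes from C10 to C3, on to C7, and then to C11. The second link goes from C10 to C2, across the double bond to C4, and then to C11. The third goes from C10 to C9, across the double bond to C5, and then to C11. Any two links, with the bridgeheads, make a six-membered ring.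

Next, what the reacting atoms carry as drawn. C7 bears the fluorine and one hydrogen, and the fluorine is the single substituent in the molecule. C3 is a methylene carbon with two hydrogens. C10 and C11 carry one hydrogen each, and the four alkene carbons C2, C4, C5 and C9 likewise carry one hydrogen each. So the fluorine sits on a breaking bond at C7, directly next to the bridgehead C11, while the other breaking bond runs from the bridgehead C10 to the unsubstituted methylene carbon C3.

Now the bookkeeping for the step. Breaking C10-C3 and C11-C7 takes the saturated link out as a unit. C3 and C7 stay bonded to each other, and C7-C3 rises to a double bond, which gives fluoroethene, `[CH2:3]=[CH:7]F`. The six carbons left behind, C10, C2, C4, C11, C5 and C9, stay in one ring, and that ring is benzene, `[cH:10]1[cH:2][cH:4][cH:11][cH:5][cH:9]1`. Around it, C10-C2, C10-C9, C4-C11 and C11-C5 each gain double-bond character. C2-C4 and C5-C9, drawn as double bonds in the reactant, become ring bonds of benzene. Every carbon keeps its hydrogens, and the fluorine stays on C7. The eight carbons of the reactant divide into two for the alkene and six for the arene.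

Energies are electronic, at B3LYP-D3(BJ)/def2-SVP in the gas phase, counted from the minimum at the reactant end of the path; how far a bond has come means the share made of its change in Wiberg bond order between the path's two ends. 31.6 kcal/mol is the barrier, -6.9 kcal/mol the reaction energy. At the saddle point C10-C3 measures 2.09 Å (bond order 0.49) and C11-C7 measures 2.11 Å (bond order 0.45). 51%: so far, on the mean, the two breaking bonds have come at the saddle point; over 43 steps of the class, computed alike, the median is 50%, and the middle eight tenths run from 49% to 50%: this step lies at the upper edge of that span. Of these steps the half with a reaction energy of -10.3 kcal/mol or under has its saddle points at a median of 49%, the other half at 50%: in this class the two halves do not part clearly; this step is of the less downhill half. The 87 classes computed alike, cut in three by their median reaction energies: in the most downhill third (-107.9 kcal/mol to -31.5 kcal/mol) the classes' saddle points lie at a median of 27%, in the middle third at 39%, in the third at the uphill end (-9.5 kcal/mol to +39.7 kcal/mol) at 51%; this step's class, at -10.3 kcal/mol, is of the middle third; for related steps textbooks know this direction, the more downhill the earlier the saddle point, as the Hammond postulate. With the geometries unchanged, a better level, ωB97M-V/def2-TZVP, gives this step a barrier of 39.0 kcal/mol and a reaction energy of -1.0 kcal/mol. At ωB97M-V/def2-TZVP the median reaction energy for this step's class would be about -5 kcal/mol in place of -10.3 kcal/mol.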